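Let us walk through this case together. The forecaster could see the two structures, the list of bonds that change, the level, the medium and the question put to it; it could see no number from the calculation. So put yourself in its seat and start with the step as drawn: `CC(C)/[CH:2]=[S+:8]/[O-:1].C[C:6](C(F)F)=[CH2:4]>>CC(C)[C@H:2]1[S:8][O:1][CH2:4][C@:6]1(C)C(F)F`.

As drawn, from left to right, this step is a 1,3-dipolar cycloaddition of a sulfine (a thiocarbonyl oxide) to an alkene.

Partner A is `CC(C)/[CH:2]=[S+:8]/[O-:1]`, which bears O1, C2 and S8, and partner B is `[CH2:4]=[C:6](C)C(F)F`, which bears C4 and C6.

What can you read off these structures? C2 carries an isopropyl group and is doubly bonded to S8, and S8 carries O1. C6 carries a methyl group and a difluoromethyl group and is doubly bonded to the methylene end, C4. Two new bonds form, C2-C6 and O1-C4, and the product is a ring of five atoms: C2, S8, O1, C4 and C6.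

What should you make of that with no numbers at hand? The forecaster judged both partners to be weakly activated. It reasoned that C2 would have to bond to a carbon bearing two substituents, and that this should leave C2-C6 long at the transition state. The forecaster expected a shorter O1-C4 contact from a small oxygen meeting an open methylene end. The forecaster concluded that the weak activation and the demanding C2-C6 bond should push the barrier upward. The forecaster pictured the transition state as central, resembling neither the reactants nor the product.

Now open the calculation. It locates a transition state with a single imaginary frequency of 435i cm-1. This is an endo transition state, its reacting atoms form a ring of five atoms, and the path runs in one stage. Endo and exo go by the alkene's methyl group here, and not by its difluoromethyl group.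

Start with the carbon-carbon contact. The optimised structure has a C2-C6 distance of 2.32 Å at the transition state. The forecast of 2.45 Å for C2-C6 is 0.13 Å longer than the calculated value and counts as a hit.

And on the oxygen side? The same structure has an O1-C4 distance of 2.03 Å. The forecast of 2.05 Å for O1-C4 is 0.02 Å longer than the calculated value and counts as a hit.

At the far end of the path, the finished ring has a C2-C6 distance of 1.56 Å at the product end of the path and an O1-C4 distance of 1.42 Å. What does the motion across the barrier look like? Of the stretching of the two forming bonds in the imaginary mode, C2-C6 makes up 48%.

For the next question you need a yardstick: by bond order is meant the Wiberg bond order in the IAO basis, by charge the IAO charge, at B3LYP-D3(BJ)/def2-SVP. The two new bonds show a bond order of 0.35 for C2-C6 at the transition state and a bond order of 0.40 for O1-C4. The three bonds of the old framework show a bond order of 1.33 for C2-S8, a bond order of 1.46 for C6-C4 and a bond order of 1.12 for S8-O1. Put on a scale of progress, C2-C6 stands at 36% of its change in bond order, and O1-C4 stands at 40% of its change in bond order. On average the two forming bonds stand at 38% of their change in bond order, with a synchronicity of 0.94 at the transition state. O1-C4 and C2-C6 are about equally far along at the transition state. The blind forecast that the transition state would be central does not hold: the transition state is early.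

What happens to the charge meanwhile? Partner A has taken up 0.03 e of charge at the transition state, and partner B has given up 0.03 e of charge at the transition state. Look at the atoms themselves: the calculation has a charge of -0.80 e on O1 at the reactant end of the path, then a charge of -0.68 e on O1 at the transition state. For the carbon at the other end of that new bond it has a charge of -0.28 e on C4 at the reactant end of the path, then a charge of -0.17 e on C4 at the transition state.

Now the energies. The level is B3LYP-D3(BJ)/def2-TZVP//B3LYP-D3(BJ)/def2-SVP in the gas phase and the energies are given in electronic energy, unless something else is named; a barrier is counted from the complex of the two partners.

What does it cost the partners to reach this geometry? The electronic distortion energy of partner B at B3LYP-D3(BJ)/def2-SVP in the gas phase, 12.1 kcal/mol, is smaller than that of partner A, 13.8 kcal/mol. The 13.8 kcal/mol of electronic energy to distort partner A, the 12.1 kcal/mol of electronic energy to distort partner B and the electronic interaction energy of -16.1 kcal/mol between them add up to the barrier of 9.8 kcal/mol in electronic energy above the separated molecules at B3LYP-D3(BJ)/def2-SVP in the gas phase.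

What about a surrounding medium? Going from the gas phase to the SMD (solvation model based on density) continuum model of toluene at B3LYP-D3(BJ)/def2-SVP, in electronic energy, raises the barrier, counted from the separated molecules, by 1.7 kcal/mol. Going from the gas phase to the SMD (solvation model based on density) continuum model of acetonitrile at B3LYP-D3(BJ)/def2-SVP, in electronic energy, raises the barrier, counted from the separated molecules, by 2.3 kcal/mol.

How does the whole step come out, from one end to the other? The calculation has a reaction energy in electronic energy between the minima at the two ends of the path at B3LYP-D3(BJ)/def2-TZVP//B3LYP-D3(BJ)/def2-SVP in the gas phase that comes to -15.6 kcal/mol.

That leaves the climb from the complex, the last figure in this case. The calculation arrives at a 25.1 kcal/mol barrier in electronic energy above the complex of the two partners at B3LYP-D3(BJ)/def2-TZVP//B3LYP-D3(BJ)/def2-SVP in the gas phase, and the blind forecast of 19.0 kcal/mol for the barrier in electronic energy above the complex of the two partners at B3LYP-D3(BJ)/def2-TZVP//B3LYP-D3(BJ)/def2-SVP in the gas phase lies 6.1 kcal/mol under the calculated value. With the geometries unchanged, a better level, ωB97M-V/def2-TZVP, gives this step a barrier of 26.7 kcal/mol above the complex of the two partners and a reaction energy of -26.4 kcal/mol.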